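`c1coc([C@H:7]2[CH:3]=[CH:2][CH:6]=[CH:8]2)n1`

Question: for the shift of H7 from C7 to C8 in `[CH:2]1=[CH:3][CH:7](c2ncco2)[CH:8]=[CH:6]1`, how high is the barrier, how long are the two bonds to H7 at the transition state, and where on the way from reactant to product does that transition state lie?

The forecaster could see the drawn structures, the list of bonds that change, the level of theory and the medium. It could see no energy, no length and no bond order from the calculation. The labelled reaction is `c1coc([C@H:7]2[CH:3]=[CH:2][CH:6]=[CH:8]2)n1>>c1coc([C:7]2=[CH:3][CH:2]=[CH:6][CH2:8]2)n1`. In the reactant, C7 carries both H7 and the oxazole ring, and it is joined in the five-membered carbon ring to C3 and to C8. The drawn double bonds lie between C3 and C2 and between C6 and C8. H7-C7 breaks and H7-C8 forms. C7-C3 rises to a double bond and C2-C6 rises to a double bond. C3-C2 drops to a single bond and C6-C8 drops to a single bond. In the product `C1=CCC(c2ncco2)=C1` the oxazole ring stands on a carbon of the diene.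

The forecaster reasoned that the step is a suprafacial hydrogen shift around a cyclopentadiene ring. It reasoned from the barrier of the unsubstituted ring as its starting value. The forecaster thought that the oxazole ring would conjugate with the diene only in the product, and that this should make the product the more stable side. Some of that stabilisation was expected to reach the transition state already, so the forecaster expected a barrier somewhat below that of the parent compound. For the geometry, the forecaster argued that the hydrogen would move between two equivalent carbons in the unsubstituted case. It reasoned that the transition state should therefore be central. Both bonds to H7 were expected to be stretched beyond an ordinary bond from carbon to hydrogen, and the forming one was expected to be the slightly longer of the two.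

Now the calculation, beginning with the geometry. The optimised reactant has H7-C7 at 1.11 Å at the reactant end of the path. At the saddle point the breaking bond appears as H7-C7 at 1.28 Å at the transition state. On this length, the forecast of 1.39 Å for H7-C7 is 0.11 Å longer than the calculated value and counts as a hit. The new bond is found as H7-C8 at 1.35 Å, and in the product it ends as H7-C8 at 1.10 Å at the product end of the path. The blind forecast of 1.42 Å for H7-C8 at the transition state is 0.07 Å longer than the calculated value and counts as a hit.

The next question is how far the bonds have changed. A convention is needed for that: the charges are IAO charges and the bond orders are of Wiberg's kind, in the IAO basis, at B3LYP-D3(BJ)/def2-SVP. By this measure, H7-C7 has made 48% of its change in bond order at the transition state, and H7-C8 has made 42% of its change in bond order. For the pair, the two forming and breaking bonds have made 45% of their change in bond order on average. The carbon ring at that point shows C7-C3 with a bond order of 1.27 and C3-C2 with a bond order of 1.51. Its other side has C2-C6 with a bond order of 1.40 and C6-C8 with a bond order of 1.42. As to the place of the saddle point on the path, the blind forecast that the transition state would be central holds: the transition state is central.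

The energies remain, and they too need a convention: unless something else is named, an energy here is an enthalpy at ωB97M-V/def2-TZVP on geometries from B3LYP-D3(BJ)/def2-SVP in the gas phase, and a barrier is counted from the reactant at its lowest located minimum. The product side is reached with a reaction energy in enthalpy between the separate, relaxed molecules of the two sides at ωB97M-V/def2-TZVP//B3LYP-D3(BJ)/def2-SVP in the gas phase that comes to -7.2 kcal/mol. The climb to the saddle point comes out as a 20.6 kcal/mol barrier in enthalpy above the reactant at its lowest located minimum at ωB97M-V/def2-TZVP//B3LYP-D3(BJ)/def2-SVP in the gas phase. Concerning this height, the blind forecast of 23.0 kcal/mol for the barrier in enthalpy above the reactant at its lowest located minimum at ωB97M-V/def2-TZVP//B3LYP-D3(BJ)/def2-SVP in the gas phase lies 2.4 kcal/mol over the calculated value.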